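Start with the drawing of `CO[C:2]([O:8][C@@H:1](Cl)[CH:4]=[CH2:9])=[CH2:3]`. C2 carries a methoxy group and a terminal methylene, C3. Through O8 it is tied to C1, which bears a chlorine and the vinyl group made of C4 and C9. To reach `CO[C:2](=[O:8])[CH2:3][CH2:9]/[CH:4]=[CH:1]/Cl`, C3-C9 forms and O8-C1 breaks. C2-O8 rises to a double bond, giving the methyl ester, and C1-C4 rises to a double bond next to chlorine. C3-C2 drops to a single bond and C4-C9 drops to a single bond. At the transition state the reacting atoms form a ring of six atoms, in a boat shape.

How high should the climb be? The forecaster reasoned that the methoxy oxygen on C2 pushes electron density toward C3 and steadies positive character at C2 as O8 leaves C1. That should bring the barrier below that of a plain allyl vinyl ether. The chlorine on C1 was expected to matter little for the barrier. The forecaster thought that a boat would cost somewhat more than a chair because of eclipsing. For the energy of reaction, the forecaster argued that a weak ether bond is traded for a strong carbon-carbon bond and that an enol-ether double bond becomes an ester carbonyl, so the step should release a good deal of energy.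

A word on bookkeeping: barriers are counted from the reactant at its lowest located minimum; unless something else is named they are given in electronic energy, in the gas phase, at ωB97M-V/def2-TZVP//B3LYP-D3(BJ)/def2-SVP. For this boat saddle point the calculation gives a 29.5 kcal/mol barrier in electronic energy above the reactant at its lowest located minimum at ωB97M-V/def2-TZVP//B3LYP-D3(BJ)/def2-SVP in the gas phase. The blind forecast of 29.0 kcal/mol for the barrier in electronic energy above the reactant at its lowest located minimum at ωB97M-V/def2-TZVP//B3LYP-D3(BJ)/def2-SVP in the gas phase lies 0.5 kcal/mol under the calculated value and counts as a hit. The ester side comes out with a -34.9 kcal/mol reaction energy in electronic energy between the separate, relaxed molecules of the two sides at ωB97M-V/def2-TZVP//B3LYP-D3(BJ)/def2-SVP in the gas phase. On the energy balance, the blind forecast of -27.0 kcal/mol for the reaction energy in electronic energy between the separate, relaxed molecules of the two sides at ωB97M-V/def2-TZVP//B3LYP-D3(BJ)/def2-SVP in the gas phase lies 7.9 kcal/mol over the calculated value.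

The same saddle point carries other numbers when only the method is changed: with the saddle point and the minima on both sides kept as optimised at B3LYP-D3(BJ)/def2-SVP, the barrier in electronic energy above the reactant at its lowest located minimum in the gas phase comes to 24.4 kcal/mol at B3LYP-D3(BJ)/def2-SVP, 30.7 kcal/mol at M06-2X/6-311+G(d,p), 30.8 kcal/mol at M06-2X/6-31G(d), 27.0 kcal/mol at PBE0-D3(BJ)/def2-SVP and 29.5 kcal/mol at ωB97M-V/def2-TZVP. Seen from the geometry's own method, going from B3LYP-D3(BJ)/def2-SVP to PBE0-D3(BJ)/def2-SVP//B3LYP-D3(BJ)/def2-SVP, in electronic energy in the gas phase, raises the barrier, counted from the reactant at its lowest located minimum, by 2.6 kcal/mol. Next, going from B3LYP-D3(BJ)/def2-SVP to M06-2X/6-311+G(d,p)//B3LYP-D3(BJ)/def2-SVP, in electronic energy in the gas phase, raises the barrier, counted from the reactant at its lowest located minimum, by 6.2 kcal/mol. Finally, going from B3LYP-D3(BJ)/def2-SVP to M06-2X/6-31G(d)//B3LYP-D3(BJ)/def2-SVP, in electronic energy in the gas phase, raises the barrier, counted from the reactant at its lowest located minimum, by 6.4 kcal/mol.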